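The ring of atoms in which the bonds change is read from the reaction as drawn, `c1csc(/[CH:5]=[CH:7]/[CH:2]=[CH2:4])c1.C/[CH:6]=[CH:3]\C=O>>C[C@H:6]1[C@@H:5](c2cccs2)[CH:7]=[CH:2][CH2:4][C@H:3]1C=O`. As drawn, from left to right, this step is a Diels-Alder reaction. At the saddle point the reacting atoms C3, C6, C5, C7, C2 and C4 form a ring of six atoms. The structures show what has to happen in it. On the diene, C4 is the methylene end and C5 carries the thiophene ring. On the other partner, C3 carries the formyl group and C6 carries the methyl group. C4-C3 forms between the methylene end and the carbon with the formyl group, and C5-C6 forms between the carbon with the thiophene ring and the carbon with the methyl group. C3-C6 drops to a single bond. C4-C2 drops to a single bond, C7-C5 drops to a single bond, and C2-C7 rises to a double bond. The product carries its three substituents on the neighbouring ring carbons C5, C6 and C3, and its drawing fixes the configuration at each of them. The transition state is endo, with the formyl group s-cis to the reacting C3-C6 double bond.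

The saddle point and the minima on both sides were optimised at B3LYP-D3(BJ)/def2-SVP, and every other level named below is a single point on those geometries. A barrier for this step is a barrier at some level. What does each other level do to the barrier? How high does the barrier stand at each of them? And what becomes of the reaction energy? The level is B3LYP-D3(BJ)/def2-SVP in the gas phase, the energies are given in electronic energy and a barrier is counted from the separated molecules, unless something else is named.

Take the dispersion term of the geometry's own level to begin with. What does it do to the barrier? At B3LYP-D3(BJ)/def2-SVP, in electronic energy, the D3(BJ) dispersion term lowers the barrier, counted from the separated molecules, by 13.1 kcal/mol. Two changes of basis set come next, each on the same geometries. From B3LYP-D3(BJ)/def2-SVP to B3LYP-D3(BJ)/6-31G(d)//B3LYP-D3(BJ)/def2-SVP the barrier, counted from the separated molecules, moves by 0.1 kcal/mol: the two values count as about the same; both barriers are in electronic energy in the gas phase. The second change of basis set is a separate question, asked from the same starting level. From B3LYP-D3(BJ)/def2-SVP to B3LYP-D3(BJ)/def2-TZVP//B3LYP-D3(BJ)/def2-SVP the barrier, counted from the separated molecules, rises by 3.6 kcal/mol; both barriers are in electronic energy in the gas phase. One level remains, and it has another functional and another basis set than the geometry's own. From B3LYP-D3(BJ)/def2-SVP to ωB97X-D/def2-TZVP//B3LYP-D3(BJ)/def2-SVP the barrier, counted from the separated molecules, rises by 6.9 kcal/mol; both barriers are in electronic energy in the gas phase.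

Now the barriers themselves, in the same order of levels. With the saddle point and the minima on both sides kept as optimised at B3LYP-D3(BJ)/def2-SVP, the barrier in electronic energy above the separated molecules in the gas phase comes to 13.4 kcal/mol at B3LYP-D3(BJ)/def2-SVP, 26.5 kcal/mol at B3LYP/def2-SVP, 13.3 kcal/mol at B3LYP-D3(BJ)/6-31G(d), 17.0 kcal/mol at B3LYP-D3(BJ)/def2-TZVP and 20.3 kcal/mol at ωB97X-D/def2-TZVP.

Now the reaction energies, again in that order. For the step from `C=C/C=C/c1cccs1` and `C/C=C\C=O` to `C[C@@H]1[C@H](C=O)CC=C[C@@H]1c1cccs1`, the calculation gives a -35.5 kcal/mol reaction energy in electronic energy between the separate, relaxed molecules of the two sides at B3LYP-D3(BJ)/def2-SVP in the gas phase. Next in the order stands a -24.0 kcal/mol reaction energy in electronic energy between the separate, relaxed molecules of the two sides at B3LYP/def2-SVP//B3LYP-D3(BJ)/def2-SVP in the gas phase. Then come a -35.4 kcal/mol reaction energy in electronic energy between the separate, relaxed molecules of the two sides at B3LYP-D3(BJ)/6-31G(d)//B3LYP-D3(BJ)/def2-SVP in the gas phase and a -28.8 kcal/mol reaction energy in electronic energy between the separate, relaxed molecules of the two sides at B3LYP-D3(BJ)/def2-TZVP//B3LYP-D3(BJ)/def2-SVP in the gas phase. The order ends with a -39.7 kcal/mol reaction energy in electronic energy between the separate, relaxed molecules of the two sides at ωB97X-D/def2-TZVP//B3LYP-D3(BJ)/def2-SVP in the gas phase.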